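`N#CC[C:2]1=[CH:1][CH:5]=[CH:6][C@H:8]1[SiH3:7]>>N#CC[C@:2]1([SiH3:7])[CH:1]=[CH:5][CH:6]=[CH:8]1`

`CO[C:2]1=[CH:1][CH:5]=[CH:6][C@@H:8]1[SiH3:7]>>CO[C@@:2]1([SiH3:7])[CH:1]=[CH:5][CH:6]=[CH:8]1`

As drawn, from left to right, either reaction is a [1,5]-sigmatropic shift of a silyl group around a cyclopentadiene ring.

The one change between the two structures is the group on C2: the cyanomethyl member has a cyanomethyl group there, and the methoxy member has a methoxy group, joined to the ring through its oxygen. Each starting molecule is a five-membered carbon ring carrying a silyl group. In that ring, C2-C1 and C5-C6 are drawn as double bonds, and C8 is the saturated carbon, holding one hydrogen and the silicon, Si7. C2 and C8 are ring neighbours. In both members, Si7-C8 breaks and Si7-C2 forms. The changed group stands directly on the atom that gains a bond, next to the atom that loses one. C2-C1 and C5-C6 drop to single bonds, while C1-C5 and C8-C6 rise to double bonds. Each product is a cyclopentadiene with the silyl group and the changed group on the same ring carbon, C2.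

The two barriers have one kind of zero: the reactant at its lowest located minimum; at 1.0 kcal/mol or less a gap counts as too close to call; both levels are asked on one set of geometries, optimised at B3LYP-D3(BJ)/def2-SVP; the barriers are told in electronic energy, in the gas phase.

At B3LYP-D3(BJ)/def2-SVP the calculation gives 15.4 kcal/mol for the cyanomethyl member and 20.9 kcal/mol for the methoxy member; between the two lies a gap of 5.5 kcal/mol, the cyanomethyl member being the lower.

At ωB97M-V/def2-TZVP one finds a barrier of 13.8 kcal/mol for the cyanomethyl member and of 19.3 kcal/mol for the methoxy member; the cyanomethyl member's is the lower by 5.5 kcal/mol.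

The cyanomethyl member's barrier moves by -1.6 kcal/mol from B3LYP-D3(BJ)/def2-SVP to ωB97M-V/def2-TZVP, the methoxy member's by -1.6 kcal/mol; the gap, the methoxy member's barrier less the cyanomethyl member's, stays at +5.5 kcal/mol: no move, to the tenth.

For the 132 pairs counted in this class, which 107 reactions make up, by size, the median move is 1.8 kcal/mol for a barrier and 0.6 kcal/mol for a gap, and eight gaps of ten move by 1.0 kcal/mol or less; the order that is called at B3LYP-D3(BJ)/def2-SVP, in 98 pairs, stands at ωB97M-V/def2-TZVP in 96, is turned round in none and is too close to call in 2; the count holds this pair too.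

For a further pair of this class, the gap at B3LYP-D3(BJ)/def2-SVP carries over to ωB97M-V/def2-TZVP as it is, within 1.0 kcal/mol in eight cases of ten; a barrier by itself moves by 1.8 kcal/mol in the median, at least twice as far as a gap (0.6 kcal/mol); these numbers are on the change of level alone, not on how true either level is.

This pair's own move of the gap, 0.0 kcal/mol, lies within the 1.0 kcal/mol of eight in ten; the cyanomethyl member has the lower barrier at B3LYP-D3(BJ)/def2-SVP and at ωB97M-V/def2-TZVP alike: the order holds.

How often such an estimate holds was counted on some computed cases of the class; for further cases it may hold less often.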